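Let us begin at the reactant end of the path, with the two partners as you see them drawn: `[CH:5]#[N+:7][NH-:1].C1C[C:8](=[O:4])CCO1>>C1C[C:8]2(CCO1)[NH:1][N:7]=[CH:5][O:4]2`. As drawn, from left to right, this step is a 1,3-dipolar cycloaddition of a nitrile imine to a carbonyl group.

Take the left-hand partner on its own, `[CH:5]#[N+:7][NH-:1]`. You are looking at a chain of three heavy atoms. C5 carries one hydrogen and a triple bond to N7. N7 bears the formal plus charge and carries no hydrogen. N1 bears the formal minus charge, carries one hydrogen, and is joined to N7 by a single bond. Now the other partner, `C1C[C:8](=[O:4])CCO1`. This is a six-membered ring with one ring oxygen, and its carbonyl group consists of the ring carbon C8 and the oxygen O4.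

Next, read the right-hand side, `C1C[C:8]2(CCO1)[NH:1][N:7]=[CH:5][O:4]2`. Walk around the new ring with your finger: C5, O4, C8, N1, N7, and back to C5. That ring has five members, and it shares C8 with the old six-membered ring. C8 now has four ring bonds: to O4, to N1 and to its two carbon neighbours. So two bonds form, C5-O4 and N1-C8. O4-C8 drops to a single bond, and the drawing joins C5 and N7 by a double bond. Both formal charges have gone from the drawing.

Now let us walk the path itself. The level is B3LYP-D3(BJ)/def2-SVP in the gas phase and the energies are given in electronic energy, unless something else is named; a barrier is counted from the complex of the two partners. The bond orders are of Wiberg's kind, in the IAO basis and the charges are IAO charges.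

Keep your eye on the pair C5 and O4 and the pair N1 and C8. At 4% of the stretch of the path in which the bonds change the electronic energy at B3LYP-D3(BJ)/def2-SVP in the gas phase is 8.6 kcal/mol above the complex of the two partners, with C5-O4 at 2.52 Å (bond order 0.04), N1-C8 at 2.48 Å (0.08).

Where does the transition state lie? The transition state lies at 42% of the stretch of the path in which the bonds change.

And how far have the bond changes come there? Judged by how far the bond changes have come at the transition state, 27% on average (under 40% early, over 60% late), the transition state is early; the per cent of the stretch says where it lies on the way, which is another measure.

How high does it stand? The calculation finds a barrier of 14.8 kcal/mol in electronic energy above the complex of the two partners at B3LYP-D3(BJ)/def2-SVP in the gas phase. Beside it stands a barrier of 14.8 kcal/mol in electronic energy above the complex of the two partners at ωB97M-V/def2-TZVP//B3LYP-D3(BJ)/def2-SVP in the gas phase.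

Look again at C5 and O4, and at N1 and C8. At 49% of the stretch of the path in which the bonds change the electronic energy at B3LYP-D3(BJ)/def2-SVP in the gas phase is 14.0 kcal/mol above the complex of the two partners, with C5-O4 at 2.01 Å (bond order 0.35), N1-C8 at 2.08 Å (0.40). The point at 49% of that stretch is not the path's end: its energy stands 57.5 kcal/mol above the minimum at the product end of the path. The computed balance of the whole step is a reaction energy in electronic energy between the minima at the two ends of the path at B3LYP-D3(BJ)/def2-SVP in the gas phase that comes to -43.5 kcal/mol.

What about the two new bonds, do they change together or one after the other? Along the path N1-C8 and C5-O4 change together. The path runs in one stage.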